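`COC(=O)[N:9]=[N+:7]=[N-:5].CN(C)C(=O)[CH:3]=[CH2:8]>>COC(=O)[N:9]1[N:7]=[N:5][C@H:3](C(=O)N(C)C)[CH2:8]1`

`COC(=O)[N:9]=[N+:7]=[N-:5].C[CH:3]=[CH2:8]>>COC(=O)[N:9]1[N:7]=[N:5][C@H:3](C)[CH2:8]1`

Each of the two reactions drawn here, read from left to right, is a 1,3-dipolar cycloaddition of an azide to an alkene.

One thing changes between the two drawings: the group on C3, which is a dimethylcarbamoyl group in the dimethylcarbamoyl member and a methyl group in the methyl member. The azide is the same molecule in both: a chain of three nitrogens, N9, N7 and N5, with a methoxycarbonyl group on N9, a formal plus charge on N7 and a formal minus charge on N5. The alkene in the dimethylcarbamoyl member is dimethylacrylamide: C3 carries the carbonyl carbon of the amide, whose nitrogen bears two methyl groups. In the methyl member the alkene is propene. In both, C8 is the methylene end of the double bond.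

Same bond work in both reactions: two bonds form, N9-C8 and N5-C3, and no drawn bond breaks. C8-C3 drops to a single bond, and so does N9-N7. The changed group sits directly on C3, an atom that gains a bond.

Both products are triazolines, five-membered rings of N9, N7, N5, C3 and C8, with a double bond between N7 and N5. The methoxycarbonyl group stays on N9, and C3, now a stereocentre, keeps its group.

All barriers here are electronic energies in the gas phase; which barrier is the lower is said only for gaps over 1.0 kcal/mol; the geometries come from B3LYP-D3(BJ)/def2-SVP for both levels; both members' barriers are counted from the separated molecules.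

At M06-2X/def2-TZVP, the dimethylcarbamoyl member has a barrier of 18.9 kcal/mol and the methyl member one of 23.3 kcal/mol, a gap of 4.4 kcal/mol with the dimethylcarbamoyl member as the lower.

At ωB97M-V/def2-TZVP the barrier is 16.5 kcal/mol for the dimethylcarbamoyl member and 21.1 kcal/mol for the methyl member; the gap is 4.6 kcal/mol, and the lower barrier is the dimethylcarbamoyl member's.

The dimethylcarbamoyl member's barrier moves by -2.4 kcal/mol from M06-2X/def2-TZVP to ωB97M-V/def2-TZVP, the methyl member's by -2.2 kcal/mol; the methyl member's barrier less the dimethylcarbamoyl member's makes a gap of +4.4 kcal/mol before the change and of +4.6 kcal/mol after, a move of 0.2 kcal/mol.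

Across 648 counted pairs of 640 reactions in this class, a barrier's move has a median size of 2.3 kcal/mol, a gap's move one of 0.2 kcal/mol, and eight of ten gaps move by no more than 0.4 kcal/mol; among the 374 pairs with a called gap at M06-2X/def2-TZVP the order is the same at ωB97M-V/def2-TZVP for 353, the other way round for none and too close to call for 21; this pair is among those counted.

For a further pair of this class, the gap at M06-2X/def2-TZVP stands for the gap at ωB97M-V/def2-TZVP, give or take 0.4 kcal/mol in eight cases of ten; a single barrier is another matter: its median move, 2.3 kcal/mol, is at least twice the gap's, 0.2 kcal/mol; what is counted is what the change of level does to a pair's gap, not the error of either level.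

The gap of this pair moves by 0.2 kcal/mol, which lies within the 0.4 kcal/mol that covers eight cases of ten; the pair's order holds: the dimethylcarbamoyl member has the lower barrier at M06-2X/def2-TZVP and at ωB97M-V/def2-TZVP.

How often such an estimate holds was counted on some computed cases of the class; for further cases it may hold less often.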